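How do I follow these two reactions side by side, from the drawings to the computed numbers?

Start with the drawings, and read them slowly. The first reaction is `C[C:2](C)=[CH:10]N.N[CH:9]=[O:12]>>C[C:2]1(C)[CH:9](N)[O:12][CH:10]1N`, and the second reaction is `N[C:4](O)=[CH2:3].O=[CH2:11]>>N[CH:4](O)[CH2:3][CH:11]=O`. Each tag on an atom is a name that lets us say exactly which atom goes where. A good habit is to read each tagged atom's neighbours on the left of the arrow, then on the right, and note what differs.

Begin with the first reaction. One molecule going in is `C[C:2](C)=[CH:10]N`. Its double bond joins C2 and C10; C2 carries two methyl groups, and C10 carries an amino group and one hydrogen. Beside it stands formamide, `N[CH:9]=[O:12]`, in which C9 carries an amino group and one hydrogen and is double-bonded to O12.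

Now ask what the product has that the starting drawings lack. In `C[C:2]1(C)[CH:9](N)[O:12][CH:10]1N`, C2 is bonded to C9, and C10 is bonded to O12. So C2-C9 forms and C10-O12 forms: those are the two new bonds. C2-C10 drops to a single bond, and C9-O12 drops to a single bond. Walk round the product and you pass C2, C9, O12 and C10, then return to C2: a ring of four atoms with one oxygen in it. C2 keeps both methyl groups. C9 and C10 each keep their amino group and their hydrogen, and each is now bonded to O12. Every atom stays bonded to the neighbours it came with, and nothing leaves. The product drawing has no double bond left, and the ring is what is new. The same four atoms, C2, C9, O12 and C10, form a ring of four atoms at the transition state.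

All barriers here stand at ωB97M-V/def2-TZVP on geometries from B3LYP-D3(BJ)/def2-SVP in the gas phase; each barrier is counted from the separated molecules. A frequency calculation at B3LYP-D3(BJ)/def2-SVP gives the zero-point and thermal terms; the temperature is 298.15 K. For the first reaction, in kcal/mol: 39.9 in electronic energy, 41.6 with zero-point energy, 40.4 as an enthalpy, 54.7 as a free energy (harmonic, 1 atm), 52.8 as a free energy (low modes after Grimme, 1 M).

The second reaction asks for the same reading, atom by atom. In `N[C:4](O)=[CH2:3]` a double bond joins C4 to C3. C3 is a methylene end, and C4 carries an amino group and a hydroxyl group on the one carbon. The molecule beside it is formaldehyde, `O=[CH2:11]`: C11 is double-bonded to an oxygen and bears two hydrogens, one of which we will call H11. A name for a single hydrogen is a signal to watch that atom.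

In the product, `N[CH:4](O)[CH2:3][CH:11]=O`, the former H11 is bonded to C4, and C3 is bonded to C11. So C4-H11 forms, C3-C11 forms, and C11-H11 breaks. C4-C3 drops to a single bond. H11 has travelled from one carbon to another, and a new carbon-carbon bond stands in the place it left on C11. C11 keeps its double bond to oxygen and its other hydrogen. Read along the product and you meet C4, with its amino group, its hydroxyl group and the former H11; then C3, now a methylene between two carbons; then C11, an aldehyde end. The product is an open chain, while the reacting atoms C4, H11, C11 and C3 form a ring of four atoms at the transition state.

For the second reaction, in kcal/mol: 40.4 in electronic energy, 41.3 with zero-point energy, 39.9 as an enthalpy, 52.4 as a free energy (harmonic, 1 atm), 50.7 as a free energy (low modes after Grimme, 1 M). Moving the standard state from 1 atm to 1 M lowers both free-energy barriers by 1.9 kcal/mol at 298.15 K (RT ln 24.46): in each reaction two molecules become one saddle point. Apart from the standard state, the last step moves the first reaction's barrier by about 0.0 and the second's by about +0.1 kcal/mol: the low modes' treatment after Grimme.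

Lay the two drawings beside each other now and read across them. Each reaction has a carbon-carbon double bond going in, and that bond is single in the product. Each has an amino group on one carbon of that double bond. Each brings in a carbon-oxygen double bond, and each makes a new carbon-carbon bond. At each transition state the reacting atoms form a ring of four atoms. The drawings also part in plain ways. The first reaction has two methyl groups on one alkene carbon; the second reaction has a methylene end and a hydroxyl group. The carbon-oxygen double bond of the first reaction is single in the product, and the one in the second reaction stays double. The first product is a ring of four atoms with oxygen in it; the second product is an open chain with an aldehyde end. Next, find the bonds to hydrogen in each drawing: in the second reaction a hydrogen is among the atoms whose bonds form or break, in the first reaction none is; both start from two molecules and end as one; the two are paired because their electronic barriers lie within 5.0 kcal/mol, their heavy atoms within three, they share no molecule and are not of one class. The two barriers, within 1.0 kcal/mol of each other in electronic energy, lie 2.1 kcal/mol apart in free energy (low modes after Grimme, 1 M), the first reaction's the higher. Zero-point energy changes the first reaction's barrier less the second's by +0.8, the step to enthalpy by +0.2, the step to free energy by +1.8 and the last step by -0.2 kcal/mol: +2.6 kcal/mol in all, from -0.5 kcal/mol in electronic energy to +2.1 kcal/mol in free energy (low modes after Grimme, 1 M); a plus raises the first reaction's barrier against the second's. Of the four steps the step to free energy moves the gap most; in 42 of every 100 pairs of this kind (a hydrogen at the changing bonds in one reaction alone; both from two molecules to one) chosen as this one is, computed alike, in which one step leads at all, the same step leads. Going from enthalpy to free energy (harmonic, 1 atm) moves the first reaction's barrier by +14.3 and the second reaction's by +12.5 kcal/mol: the first reaction's step is the higher by 1.8 kcal/mol. Of the first reaction's step of +14.3 kcal/mol from enthalpy to free energy (harmonic, 1 atm), translation gives +10.7, rotation +5.6, the vibrations -2.0 kcal/mol. The second reaction's step from enthalpy to free energy (harmonic, 1 atm), +12.5 kcal/mol, by its parts: +10.4 from translation, +3.9 from rotation, -1.8 kcal/mol from vibrations. From the motion of whole molecules (translation and rotation) come 2.0 kcal/mol between the two steps, and 0.2 kcal/mol of that is taken back by the vibrations; in 82 of 100 pairs of this kind in which this step leads the larger of the two differences comes from the motion of whole molecules. As in 67 of 100 pairs of this kind, the reaction with a hydrogen among the atoms whose bonds form or break has the lower zero-point step; this share is counted over all pairs of the kind, and asks only which zero-point step is the lower.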